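`Fc1ccccc1/[CH:7]=[S+:2]/[O-:1].CS[CH:6]=[CH2:8]`

The bonds of this step change within a ring of five reacting atoms at the saddle point, O1, S2, C7, C6 and C8, its shape being exo with respect to the methylthio group, and the reaction as drawn is `Fc1ccccc1/[CH:7]=[S+:2]/[O-:1].CS[CH:6]=[CH2:8]>>CS[C@H:6]1[C@H:7](c2ccccc2F)[S:2][O:1][CH2:8]1`. The step drawn here, read from left to right, is a 1,3-dipolar cycloaddition of a sulfine (a thiocarbonyl oxide) to an alkene. This sulfine has two forms, and this step starts from the one with the larger group on carbon across from the oxygen; its barrier and reaction energy count from that form alone. The sulfine `Fc1ccccc1/[CH:7]=[S+:2]/[O-:1]` is a chain of three atoms: O1, with a formal negative charge, is bonded to S2, with a formal positive charge, and S2 is doubly bonded to C7. Beyond S2, C7 carries one hydrogen and an ortho-fluorophenyl group. The alkene `CS[CH:6]=[CH2:8]` is methyl vinyl sulfide: C6 carries one hydrogen and the methylthio group, and C8 is its unsubstituted methylene end, doubly bonded to C6. C7-C6 forms between the two carbons that bear the substituents, and O1-C8 forms at the methylene end. C7-S2 drops to a single bond, and C6-C8 drops to a single bond. In the product `CS[C@H:6]1[C@H:7](c2ccccc2F)[S:2][O:1][CH2:8]1` the new five-membered ring carries the methylthio group on C6 and the ortho-fluorophenyl group on C7, each beside one hydrogen and each now a stereocentre; C8 is a methylene group bound to O1, and S2 and O1 bear no formal charge. The two barriers are taken from the separated molecules; one level serves throughout, B3LYP-D3(BJ)/def2-SVP, for geometries and harmonic frequencies too; free energies are for ideal gases at 1 atm each, 298.15 K; in this class two molecules meet at the saddle point. To reach a free energy of activation the electronic barrier is corrected for zero-point energy, for thermal enthalpy and, through minus the temperature times its change, for entropy. In electronic energy the barrier is 10.9 kcal/mol, in free energy 24.9 kcal/mol: this step's correction comes to +14.0 kcal/mol. Taken alone the entropy term amounts to +13.1 kcal/mol; joining two freely moving molecules into one unit at the saddle point trades translation and rotation for vibration. 491 steps counted for the class: a median correction of +14.9 kcal/mol, four in five between +14.0 kcal/mol and +15.8 kcal/mol; this step's correction lies at the lower end of that range. An estimate for a further step of the class: its electronic barrier and 14.9 kcal/mol on top, give or take 0.9 kcal/mol; at least four counted steps in five bear that out. For this step the sum is 25.8 kcal/mol, the computed barrier 24.9 kcal/mol: a gap of 0.9 kcal/mol, inside the margin. A basis as small as def2-SVP describes oxidised sulfur poorly. This step's electronic barrier is better taken from ωB97M-V/def2-TZVP, which on the same geometries gives 22.9 kcal/mol.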